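Which bonds have to be made and broken, atom by atom, in `C[N:6]1[C:7](=[O:2])[C:1](=[O:3])[CH:5]=[C:4]1c1ccco1>>C/[N:6]=[C:4](\c1ccco1)[CH:5]=[C:1]=[O:3].[C-:7]#[O+:2]`? The step drawn here, read from left to right, is a loss of carbon monoxide from a pyrrole-2,3-dione to an imidoylketene. The bonds to be broken are N6-C7 and C7-C1, and no bond forms between atoms that are unbonded in the reactant. N6-C4 rises to a double bond, C1-C5 rises to a double bond, and C5-C4 drops to a single bond. C7-O2 is drawn as a double bond in the reactant and as a triple bond in the diatomic product, where the formal charges stand negative on C7 and positive on O2.

The reactant is a five-membered ring of N6, C7, C1, C5 and C4. N6 is the one ring nitrogen and carries a methyl group. C7 and C1 are bonded to each other, and each is a ring carbon with a doubly bonded oxygen: O2 on C7, O3 on C1. C5 carries one hydrogen and is doubly bonded to C4. C4 carries a furan ring, attached through the carbon next to the furan oxygen. C7 is bonded to N6, C1 and O2, so breaking N6-C7 and C7-C1 opens the ring and leaves C7 with O2 alone.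

What is new in the open-chain product is a carbon-nitrogen double bond at C4, which still bears the furan ring, and a cumulated chain in which C5, with its hydrogen, is doubly bonded to C1, and C1 to O3. N6 now bears the methyl group and its double bond to C4.

Both barriers are electronic energies in the gas phase, counted from the reactant at its lowest located minimum, on geometries from B3LYP-D3(BJ)/def2-SVP. From M06-2X/def2-TZVP to ωB97M-V/def2-TZVP this step's barrier goes from 44.1 kcal/mol to 44.0 kcal/mol: by -0.1 kcal/mol. For that change the class's median is +0.1 kcal/mol over 176 steps computed alike; eight of ten lie between -0.3 kcal/mol and +0.5 kcal/mol; this step lies inside that span. Between M06-2X/def2-TZVP and ωB97M-V/def2-TZVP the class's median move is small, +0.1 kcal/mol: on a next step of this class computed alike it is the allowance that counts: 0.4 kcal/mol around the barrier at M06-2X/def2-TZVP with the median added, as in eight of ten or more of these steps. On this step itself 44.1 kcal/mol with the median added gives 44.2 kcal/mol, 0.2 kcal/mol from the 44.0 kcal/mol at ωB97M-V/def2-TZVP: within that allowance; taken as it is, the barrier at M06-2X/def2-TZVP misses that at ωB97M-V/def2-TZVP by 0.1 kcal/mol; this step is one of the 176 steps counted.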